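Which groups sit on the reacting atoms? The drawing answers that much by itself: `C[C:8](=O)[O:9]/[CH:7]=[CH:5]\[C:1](C1OCCO1)=[O:4]>>C[C:8](=O)[O:4]/[C:1](C1OCCO1)=[CH:5]\[CH:7]=[O:9]`. On the left, C8 is an acyl carbon that carries a methyl group and a doubly bonded oxygen, and its single bond runs to O9. O9 stands on C7, which bears one hydrogen and a double bond to C5. C5 bears one hydrogen too and is joined to C1. C1 is a ketone carbon: it holds O4 as its carbonyl oxygen, and its other substituent is a ring. That ring is five-membered and holds two oxygens. O9 and O4 are thus the two ends of one chain through C7, C5 and C1, and the acyl carbon sits on one end of it. On the right, C8 sits on O4, C1 keeps the ring and has a double bond to C5, and C7 is an aldehyde carbon with O9 as its carbonyl oxygen.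

What must change can be read off as well. O4-C8 forms and O9-C8 breaks. C1-C5 rises to a double bond and C7-O9 rises to a double bond; O4-C1 drops to a single bond and C5-C7 drops to a single bond.

The step drawn here, read from left to right, is a 1,5-shift of an acyl group between the two oxygens of an enol ester of a 1,3-dicarbonyl compound.

A drawing of the two ends gives no energy and no route between them. What could be expected from the structures alone, and what has to wait for a calculation? The forecaster pictured a tetrahedral-like carbon at C8 with O4 approaching while O9 departed. The forecaster reasoned that addition at C8 would come before the loosening of the departing bond, so O4-C8 should run ahead of O9-C8. The forecaster judged both ends to be enol esters of comparable stability, and it reasoned that the transition state would be central. The forecaster expected one concerted stage with no intermediate. The forecaster reasoned that C8 would have to become tetrahedral, and it guessed the barrier from that cost.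

To test anything, two terms have to be fixed: what an energy means and what a bond order means. Energies are given in electronic energy at B3LYP-D3(BJ)/def2-SVP in the gas phase, unless something else is named, and a barrier is counted from the minimum at the reactant end of the path. By bond order is meant the Wiberg bond order in the IAO basis.

Now the road itself, taken point by point. Where do C8 and its two oxygens stand on the climb? 26% into the stretch of the path in which the bonds change, the electronic energy at B3LYP-D3(BJ)/def2-SVP in the gas phase stands at 6.7 kcal/mol above the minimum at the reactant end of the path; O4-C8 is 2.11 Å long (bond order 0.14), O9-C8 is 1.46 Å long (0.82).

A sceptic wants the top of the climb next. Where on the path does the transition state lie? The transition state comes at 51% of the stretch of the path in which the bonds change. On the position of the saddle point, the blind forecast that the transition state would be central holds: judged by how far the bond changes have come, the transition state is central.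

How high does the molecule have to go to reach it? The calculation puts the climb at a 13.2 kcal/mol barrier in electronic energy above the minimum at the reactant end of the path at B3LYP-D3(BJ)/def2-SVP in the gas phase. Beside it stands a 15.6 kcal/mol barrier in electronic energy above the minimum at the reactant end of the path at ωB97M-V/def2-TZVP//B3LYP-D3(BJ)/def2-SVP in the gas phase. The blind forecast of 28.0 kcal/mol for the barrier in electronic energy above the minimum at the reactant end of the path at B3LYP-D3(BJ)/def2-SVP in the gas phase was 14.8 kcal/mol too high.

What does the molecule look like at that height? Once again the two bonds on the acyl carbon are the ones to inspect. 51% into the stretch of the path in which the bonds change, the electronic energy at B3LYP-D3(BJ)/def2-SVP in the gas phase stands at 13.2 kcal/mol above the minimum at the reactant end of the path; O4-C8 is 1.77 Å long (bond order 0.45), O9-C8 is 1.76 Å long (0.46). The point at 51% of that stretch is not the path's end: its energy stands 15.2 kcal/mol above the minimum at the product end of the path. The calculation gives a -2.0 kcal/mol reaction energy in electronic energy between the minima at the two ends of the path at B3LYP-D3(BJ)/def2-SVP in the gas phase.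

Which of the two bonds on C8 moves sooner? O4-C8 is half changed at 54% of the stretch of the path in which the bonds change, and O9-C8 is half changed at 49% of that stretch. For the sequence of the two, the blind forecast that O4-C8 would change before O9-C8 along the path stays open: the calculation does not settle it.

One question remains, the shape of the whole path. The forecast that the path would run in one stage holds: along the path the bonds change in one stage.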